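The forecaster had the structures, the bonds that change, the level, the medium and the question in front of it. It had no number of the calculation. The step as drawn is `CC(C)[C:3]#[N+:8][O-:9].C[C:1]#[C:4]Br>>CC(C)[c:3]1[n:8][o:9][c:1](C)[c:4]1Br`.

As drawn, from left to right, this step is a 1,3-dipolar cycloaddition of a nitrile oxide to an alkyne.

Partner A is `CC(C)[C:3]#[N+:8][O-:9]`, which bears C3, N8 and O9, and partner B is `C[C:1]#[C:4]Br`, which bears C1 and C4.

What can be read off the drawing? Partner A carries an isopropyl group on C3. C3 is joined by a triple bond to N8, which bears a positive formal charge, and N8 holds O9, which bears a negative one. Partner B is a triple bond between C1, which carries a methyl group, and C4, which carries bromine. Two new bonds form, C3-C4 and O9-C1, and they close a five-membered ring of C3, N8, O9, C1 and C4.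

What should the transition state look like? The forecaster thought of C3 as the electrophilic end of the dipole and of O9 as the nucleophilic end. It reasoned that the carbon-carbon bond should be the more advanced of the two, and that the carbon-oxygen bond should stay longer. Both distances should remain well beyond their final values in the ring. The transition state should therefore be early.

How high should the climb be? The forecaster reasoned that the triple bond of partner B would have to bend on the way to the ring. It also expected the isopropyl group on C3 to press against the bromine on C4, and it thought this should raise the barrier. The forecaster concluded with a single figure for the barrier above the complex of the two partners.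

What shape has the path? The path has a single stage, and its transition state has a single imaginary frequency of 418i cm-1. C3-C4 makes up 69% of the stretching of the two forming bonds in the imaginary mode, and O9-C1 makes up 31% of the stretching of the two forming bonds in the imaginary mode.

How long are the forming bonds at that point? The optimised structure has C3-C4 measuring 2.27 Å at the transition state. The forecast of 2.20 Å for C3-C4 turned out 0.07 Å too short, which counts as a hit. For the oxygen end, the calculation shows O9-C1 measuring 2.35 Å; the forecast of 2.50 Å for O9-C1 turned out 0.15 Å too long, which counts as a hit. The ring itself closes with C3-C4 measuring 1.43 Å at the product end of the path and O9-C1 measuring 1.34 Å.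

How far have the bonds come? For this question, the charges are IAO charges and the bond orders are of Wiberg's kind, in the IAO basis, at B3LYP-D3(BJ)/def2-SVP. The forming bonds show a C3-C4 bond order of 0.25 at the transition state and an O9-C1 bond order of 0.18. C3-C4 stands at 20% of its change in bond order, and O9-C1 stands at 16% of its change in bond order. On average the two forming bonds stand at 18% of their change in bond order. The blind forecast that the transition state would be early holds: the transition state is early.

What of the bonds already standing in the two partners? The same structure carries an N8-O9 bond order of 1.40 at the transition state, a C3-N8 bond order of 2.16 and a C4-C1 bond order of 2.53.

What does the whole step come to? Now the energies: what follows is electronic energy at ωB97X-D/def2-TZVP on geometries from B3LYP-D3(BJ)/def2-SVP in the gas phase, with each barrier counted from the complex of the two partners, wherever nothing else is named. From one end of the path to the other, the calculation has a reaction energy of -79.6 kcal/mol in electronic energy between the minima at the two ends of the path at ωB97X-D/def2-TZVP//B3LYP-D3(BJ)/def2-SVP in the gas phase.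

What does reaching the saddle point cost each partner? The electronic distortion energy of partner B at B3LYP-D3(BJ)/def2-SVP in the gas phase, 9.5 kcal/mol, is smaller than that of partner A, 14.9 kcal/mol. The other term is an electronic interaction energy of -14.5 kcal/mol between the two distorted partners at the transition state at B3LYP-D3(BJ)/def2-SVP in the gas phase.

How high is the barrier? One reckoning gives a barrier that comes to 10.0 kcal/mol in electronic energy above the separated molecules at B3LYP-D3(BJ)/def2-SVP in the gas phase. The figure for the question put at the start is a barrier that comes to 22.5 kcal/mol in electronic energy above the complex of the two partners at ωB97X-D/def2-TZVP//B3LYP-D3(BJ)/def2-SVP in the gas phase. The blind forecast of 14.0 kcal/mol for the barrier in electronic energy above the complex of the two partners at ωB97X-D/def2-TZVP//B3LYP-D3(BJ)/def2-SVP in the gas phase turned out 8.5 kcal/mol too low.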